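`[CH:2]#[N+:5][CH2-:1].COc1ccc(/[N:7]=[CH:6]/C)cc1`

Two bonds have to be made, C2-C6 and C1-N7, in the reaction drawn as `[CH:2]#[N+:5][CH2-:1].COc1ccc(/[N:7]=[CH:6]/C)cc1>>COc1ccc([N:7]2[CH2:1][N:5]=[CH:2][C@@H:6]2C)cc1`. No bond is drawn as breaking outright. C6-N7 drops to a single bond, and C2-N5 drops from a triple to a double bond.

Take the partners one at a time. The first is `[CH:2]#[N+:5][CH2-:1]`, a chain of three heavy atoms: C1 is a methylene end with a formal negative charge, N5 in the middle carries a formal positive charge, and C2 at the other end bears one hydrogen. The second is `COc1ccc(/[N:7]=[CH:6]/C)cc1`, where C6 bears a methyl group and one hydrogen, and N7 bears a benzene ring with a methoxy group at the para position. Each end of the chain takes one end of the imine: C2 bonds to C6, and C1 bonds to N7. The product is `COc1ccc([N:7]2[CH2:1][N:5]=[CH:2][C@@H:6]2C)cc1`, which has a five-membered ring of three carbons and two nitrogens. In it C1 is a methylene group between N5 and N7, C2 lies between N5 and C6, C6 keeps its methyl group, and N7 keeps its benzene ring. The product has no formal charges left. The step drawn here, read from left to right, is a 1,3-dipolar cycloaddition of a nitrile ylide to an imine.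

For everything along the path, what follows is electronic energy at B3LYP-D3(BJ)/def2-SVP in the gas phase, with each barrier counted from the complex of the two partners, wherever nothing else is named. Also, the bond orders are of Wiberg's kind, in the IAO basis.

With the bonds named, where on the path does the transition state lie? The transition state is reached at 35% of the stretch of the path in which the bonds change. How far apart are C2 and C6, and C1 and N7, at that spot? 35% into the stretch of the path in which the bonds change, the electronic energy at B3LYP-D3(BJ)/def2-SVP in the gas phase stands at 9.4 kcal/mol above the complex of the two partners; C2-C6 is 2.22 Å long (bond order 0.33), C1-N7 is 2.38 Å long (0.22). How high is the climb to the transition state? The calculation gives a 9.4 kcal/mol barrier at B3LYP-D3(BJ)/def2-SVP in the gas phase, in electronic energy, above the complex of the two partners. Beside it stands a 10.7 kcal/mol barrier at ωB97M-V/def2-TZVP//B3LYP-D3(BJ)/def2-SVP in the gas phase, in electronic energy, above the complex of the two partners. How much of the change in the two forming bonds is done at the transition state? The two forming bonds have made 27% of their change in bond order at the transition state, on average: by that measure (under 40% early, over 60% late) it is early; where it lies on the way, in per cent of the stretch, is another measure.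

Along the path the bonds change in one stage. Then look at C2 and C6, and at C1 and N7, once more: 75% into the stretch of the path in which the bonds change, the electronic energy at B3LYP-D3(BJ)/def2-SVP in the gas phase stands at 17.7 kcal/mol below the complex of the two partners; C2-C6 is 1.69 Å long (bond order 0.88), C1-N7 is 2.00 Å long (0.68). From the point at 75% of that stretch the energy has 38.2 kcal/mol yet to fall to the minimum at the product end of the path. Across the step the calculation gives a -55.9 kcal/mol reaction energy at B3LYP-D3(BJ)/def2-SVP in the gas phase, in electronic energy, between the minima at the two ends of the path.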